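I start with the drawing. The 2-pyridyl member is drawn as `C[C:2]1(C)[CH:3]=[CH:9][CH:4]=[C:5](c2ccccn2)[S:6]1>>C[C:2](C)=[CH:3]/[CH:9]=[CH:4]\[C:5](c1ccccn1)=[S:6]`. The ethoxy member is drawn as `CCO[C:5]1=[CH:4][CH:9]=[CH:3][C:2](C)(C)[S:6]1>>CCO[C:5](/[CH:4]=[CH:9]\[CH:3]=[C:2](C)C)=[S:6]`.

I read the left side of each. The ring has six atoms. S6 sits between C2 and C5. C2 carries two methyl groups in both members. C5 carries the group that changes: the 2-pyridyl ring in one, the ethoxy group in the other. Nothing else differs.

Now the bonds, read off the two sides. S6-C2 breaks. S6-C5 rises to a double bond. C4-C5 drops to a single bond. C2-C3 rises to a double bond. C3-C9 drops to a single bond, and C9-C4 rises to a double bond. The ring opens into a chain, and C5 and S6 end up as a thiocarbonyl group.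

I place the change. The group stands on neither end of S6-C2. It stands on C5, the atom next to S6.

The forecaster reasoned that the ethoxy oxygen and the ring sulfur would compete for the same double bond in the closed ring. It reasoned that the oxygen lone pair would delocalize into the new thiocarbonyl as the ring opened, and it thought this would lower the transition state. The forecaster judged that the 2-pyridyl group should conjugate comparably with the closed and the open form. It expected that group to be close to neutral for the barrier. The forecaster expected the ethoxy member to have the lower barrier, and it guessed a definite gap between the two.

The setting, unless another is named: electronic energy, ωB97M-V/def2-TZVP//B3LYP-D3(BJ)/def2-SVP, the gas phase; a barrier is measured from the reactant at its lowest located minimum. On the two members: the blind forecast that the ethoxy member would have the lower barrier holds: the barrier in electronic energy above the reactant at its lowest located minimum at ωB97M-V/def2-TZVP//B3LYP-D3(BJ)/def2-SVP in the gas phase for the ethoxy member, 25.4 kcal/mol, is lower than that for the 2-pyridyl member, 32.8 kcal/mol. The blind forecast of 3.0 kcal/mol for the gap by which the ethoxy member would lie below the other, both barriers taken in electronic energy above the reactant at its lowest located minimum at ωB97M-V/def2-TZVP//B3LYP-D3(BJ)/def2-SVP in the gas phase, came out 4.4 kcal/mol too small.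

Going from ethoxy to 2-pyridyl on C5, the barrier in electronic energy above the reactant at its lowest located minimum at ωB97M-V/def2-TZVP//B3LYP-D3(BJ)/def2-SVP in the gas phase of the 2-pyridyl member lies 7.4 kcal/mol above that of the ethoxy member. I set a second pair of barriers beside that one. The barrier in electronic energy above the reactant at its lowest located minimum at B3LYP-D3(BJ)/def2-SVP in the gas phase for the 2-pyridyl member, 24.4 kcal/mol, is higher than that for the ethoxy member, 16.4 kcal/mol.

I go to the transition states now, and I hold them side by side. The bond orders are of Wiberg's kind, in the IAO basis and the charges are IAO charges, at B3LYP-D3(BJ)/def2-SVP. The bond to ask about is S6-C2, the one that breaks. How far has it come in each member? The share of its change in bond order that S6-C2 has made at the transition state of the ethoxy member, 60%, is smaller than that at the transition state of the 2-pyridyl member, 73%. I note that and look at the path as a whole. The transition state is late in both members.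

I turn to the two ends of that bond. The charge on S6 at the transition state of the 2-pyridyl member, -0.12 e, is more positive than that at the transition state of the ethoxy member, -0.15 e. The charge on C2 at the transition state of the ethoxy member, 0.13 e, and that at the transition state of the 2-pyridyl member, 0.13 e, are about the same.

Where does each step end? The reaction energy in electronic energy between the reactant and the product, each at its lowest located minimum at ωB97M-V/def2-TZVP//B3LYP-D3(BJ)/def2-SVP in the gas phase for the 2-pyridyl member, 20.3 kcal/mol, is higher than that for the ethoxy member, 5.5 kcal/mol.

Does the share of S6-C2 go with the barrier in this pair?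

In this pair the lower barrier in electronic energy above the reactant at its lowest located minimum at ωB97M-V/def2-TZVP//B3LYP-D3(BJ)/def2-SVP in the gas phase goes with the smaller share of its change in bond order that S6-C2 has made at the transition state.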